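Groups at the reacting atoms come first, and for that I need the step as drawn: `COC(=O)C[C:5]#[N+:7][S-:4].c1ccc([C:1]#[CH:8])nc1>>COC(=O)C[c:5]1[n:7][s:4][cH:8][c:1]1-c1ccccn1`. The step drawn here, read from left to right, is a 1,3-dipolar cycloaddition of a nitrile sulfide to an alkyne.

The nitrile sulfide, `COC(=O)C[C:5]#[N+:7][S-:4]`, is an open chain. Its carbon C5 carries a methylene group, and that methylene leads on to a methyl ester, with the ester carbonyl carbon directly on the methylene. C5 is triply bonded to N7, which bears the formal positive charge. N7 is bonded to S4, which bears the formal negative charge and ends the chain.

The alkyne, `c1ccc([C:1]#[CH:8])nc1`, is terminal. C8 holds the one alkyne hydrogen. C1 holds a pyridine ring, six-membered as drawn, joined through the ring carbon next to the ring nitrogen. So one substituent sits on the alkyne, and it sits on C1.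

Two bonds form, both between the two molecules. C5-C1 joins the nitrile carbon to the alkyne carbon that bears the pyridine ring. S4-C8 joins the sulfur end of the chain to the alkyne carbon that bears the hydrogen. C5-N7 and C1-C8 are drawn as triple bonds on the left and as ring bonds on the right.

The product, `COC(=O)C[c:5]1[n:7][s:4][cH:8][c:1]1-c1ccccn1`, has a new five-membered ring of one sulfur, one nitrogen and three carbons, and the formal charges are gone. In that ring C5 bears the methylene and its ester, C1 bears the pyridine ring, C8 bears its hydrogen, and S4 is bonded to N7 and C8.

Both barriers are electronic energies in the gas phase, counted from the complex of the two partners, on geometries from B3LYP-D3(BJ)/def2-SVP. The two molecules first bind to a complex that lies 14.7 kcal/mol below them at B3LYP-D3(BJ)/def2-SVP; from the separated molecules the saddle point stands at 0.1 kcal/mol: the barriers here count from the complex, where the climb starts. One caution: in a basis of this size each partner borrows the other's basis functions once the two are close, which lowers the complex and the transition state by a few kcal/mol against the separated molecules (basis-set superposition). From B3LYP-D3(BJ)/def2-SVP to ωB97M-V/def2-TZVP this step's barrier goes from 14.8 kcal/mol to 16.9 kcal/mol: by +2.1 kcal/mol. The class's own record, 363 steps computed alike: a median move of +2.1 kcal/mol, eight of ten from +0.8 kcal/mol to +3.1 kcal/mol: this step lies inside that span. What to allow for on a next step of this class computed alike: 1.3 kcal/mol around the barrier at B3LYP-D3(BJ)/def2-SVP with the class's median added, as in eight of ten or more of these steps. On this step itself 14.8 kcal/mol with the median added gives 16.9 kcal/mol, 0.0 kcal/mol from the 16.9 kcal/mol at ωB97M-V/def2-TZVP: within that allowance; with nothing added the two barriers lie 2.1 kcal/mol apart; this step is one of the 363 steps counted.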